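We start from the reaction as drawn: `Cl[C:4](=[CH2:8])[CH:5]=[O:3].CCO[CH:2]=[CH2:9]>>CCO[C@H:2]1[CH2:8][C:4](Cl)=[CH:5][O:3][CH2:9]1`. Which atom of the aldehyde group, the carbon or the oxygen, changes its charge toward negative by the greatest amount on the way to the transition state?

We have a chlorine-bearing enal and an ethyl vinyl ether. Two bonds form, C8-C2 and O3-C9, and a six-membered ring containing one oxygen closes. On the names, partner A is `[CH2:8]=[C:4](Cl)[CH:5]=[O:3]`, which bears O3, C4, C5 and C8, and partner B is `[CH2:9]=[CH:2]OCC`, which bears C2 and C9. In the calculation, the reactant end of the path is one complex in which the two partners lie side by side.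

The IAO charges on the labelled atoms, at B3LYP-D3(BJ)/def2-SVP, in e, each at the reactant end of the path, at the transition state and at the product end: C8 -0.24, -0.23, -0.27; C4 -0.05, -0.08, -0.09; C5 0.26, 0.13, 0.03; O3 -0.38, -0.41, -0.33; C2 0.08, 0.06, 0.09; C9 -0.41, -0.20, -0.06.

C5 is the aldehyde carbon, with O3 on one side and the chlorine-bearing C4 on the other; on the way to the transition state C5 has become more negative by 0.13 e: the largest such shift among the labelled atoms. C9 is the methylene end of the vinyl ether, the carbon that bonds to the aldehyde oxygen; the largest shift toward positive charge among the labelled atoms on the way to the transition state is C9's: 0.21 e.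

Once more in the order reactant end of the path, transition state, product end, the bonds that change have these Wiberg orders (IAO basis, at B3LYP-D3(BJ)/def2-SVP): C8-C2 0.00, 0.48, 0.97; O3-C9 0.01, 0.38, 0.94; C4-C5 1.01, 1.38, 1.77; C8-C4 1.84, 1.35, 1.02; C5-O3 1.87, 1.45, 1.07; C2-C9 1.82, 1.37, 0.98.

The transition state has a single imaginary frequency of 612i cm-1; of the stretching of the two forming bonds in that mode C8-C2 makes up the largest share, 66%.

At the exo transition state the reacting atoms form a ring of six, and both partners are bent out of their resting shapes there; to reach its shape at the transition state partner A needs 21.4 kcal/mol of electronic energy and partner B 15.3 kcal/mol at B3LYP-D3(BJ)/def2-SVP in the gas phase: the larger part of the distortion is partner A's. Beside that cost, for O3, C8 and the vinyl carbons facing them, the computed structure shows an electronic interaction energy of -11.8 kcal/mol between the two distorted partners at the transition state at B3LYP-D3(BJ)/def2-SVP in the gas phase.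

Added up over the changing bonds that end at one atom, the Wiberg orders at the reactant end of the path, at the transition state and at the product end come to: C5 (C4-C5 and C5-O3): 2.88, 2.83, 2.84, the same within 0.10 at all three; C9 (O3-C9 and C2-C9): 1.83, 1.75, 1.92, at the transition state neither lowest nor highest by as much as 0.10.

For closing C8-C2 and O3-C9 in the same step, we arrive at a 32.1 kcal/mol barrier in electronic energy above the separated molecules at ωB97M-V/def2-TZVP//B3LYP-D3(BJ)/def2-SVP in the gas phase.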